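`C[C:4]1=[CH:10]C=[C:6](C(=O)C(F)(F)F)[CH2:11][CH2:12]1.[CH2:1]=[CH2:9]`

A: How high is the barrier for this step, and how much does that number shift from one level of theory to another?

B: The bonds to be made are H11-C1 and H12-C9, and the bonds to be broken are H11-C11 and C12-H12, as drawn in `C[C:4]1=[CH:10]C=[C:6](C(=O)C(F)(F)F)[CH2:11][CH2:12]1.[CH2:1]=[CH2:9]>>C[c:4]1[cH:10]c[c:6](C(=O)C(F)(F)F)[cH:11][cH:12]1.[CH3:1][CH3:9]`. Look at where those two hydrogens sit. H11 is on C11 and H12 is on C12, and these two carbons are neighbours in the six-membered ring, so both hydrogens leave from one edge of that ring. They end up on C1 and C9, the two carbons of the alkene, one on each. C1-C9 drops to a single bond, which gives `CC`. In the ring, C11-C12 gains double-bond character, which gives `C[c:4]1[cH:10]c[c:6](C(=O)C(F)(F)F)[cH:11][cH:12]1`. The methyl group stays on C4 and the trifluoroacetyl group stays on C6.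

The step drawn here, read from left to right, is a transfer of two hydrogens from a dihydroarene to an alkene, drawn as one step.

That leaves three open questions. How high is the saddle point between the two sides? How much energy separates those sides? How far does each answer depend on the level of theory?

The saddle point and the minima on both sides were optimised at B3LYP-D3(BJ)/def2-SVP, and we begin with that level. Every other level here is a single point on those optimised structures. Unless something else is named, an energy here is an electronic energy at B3LYP-D3(BJ)/def2-SVP in the gas phase and a barrier is counted from the separated molecules. For this step the calculation finds a barrier that comes to 22.6 kcal/mol in electronic energy above the separated molecules at B3LYP-D3(BJ)/def2-SVP in the gas phase. The balance between the two sides comes out as a -38.0 kcal/mol reaction energy in electronic energy between the separate, relaxed molecules of the two sides at B3LYP-D3(BJ)/def2-SVP in the gas phase.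

Now take the first single point. Here the step shows a barrier that comes to 22.4 kcal/mol in electronic energy above the separated molecules at PBE0-D3(BJ)/def2-TZVP//B3LYP-D3(BJ)/def2-SVP in the gas phase. Beside it stands a -37.1 kcal/mol reaction energy in electronic energy between the separate, relaxed molecules of the two sides at PBE0-D3(BJ)/def2-TZVP//B3LYP-D3(BJ)/def2-SVP in the gas phase. In electronic energy in the gas phase, the change from B3LYP-D3(BJ)/def2-SVP to PBE0-D3(BJ)/def2-TZVP//B3LYP-D3(BJ)/def2-SVP moves the barrier, counted from the separated molecules, by 0.2 kcal/mol: the two values count as about the same.

One further single point remains, with another functional's name on it. There the computed step has a barrier that comes to 33.5 kcal/mol in electronic energy above the separated molecules at ωB97M-V/def2-TZVP//B3LYP-D3(BJ)/def2-SVP in the gas phase. The balance between the two sides is then a -35.5 kcal/mol reaction energy in electronic energy between the separate, relaxed molecules of the two sides at ωB97M-V/def2-TZVP//B3LYP-D3(BJ)/def2-SVP in the gas phase. In electronic energy in the gas phase, the change from B3LYP-D3(BJ)/def2-SVP to ωB97M-V/def2-TZVP//B3LYP-D3(BJ)/def2-SVP raises the barrier, counted from the separated molecules, by 10.9 kcal/mol.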